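`O=C[C:6]([CH:9]=[CH2:2])=[CH2:4].C1CC1[CH:3]=[S:7]`

The ring in which the bonds change holds six atoms, C2, C9, C6, C4, S7 and C3, and the reaction of the cyclopropyl member draws it: `O=C[C:6]([CH:9]=[CH2:2])=[CH2:4].C1CC1[CH:3]=[S:7]>>O=C[C:6]1=[CH:9][CH2:2][C@H:3](C2CC2)[S:7][CH2:4]1`. The diene `[CH2:2]=[CH:9][C:6](=[CH2:4])C=O` brings C2, C9, C6 and C4, with a formyl group on C6; the partner `[S:7]=[CH:3]C1CC1` brings C3 and S7, with the cyclopropyl group on C3. Two bonds form, C2-C3 and C4-S7, each joining one molecule to the other. In the same step C3-S7 drops to a single bond, C2-C9 and C6-C4 drop to single bonds, and C9-C6 rises to a double bond. The second reaction keeps the diene and changes one group: the partner becomes `[S:7]=[CH:3]c1ccccc1`, with a phenyl group on C3 in place of the cyclopropyl group. The varied group stands on C3, an atom that gains a bond, and C3 is bonded to S7, which gains a bond too. How far apart do the two barriers lie, and what differs at the two transition states?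

Energies come first. The setting, unless another is named: electronic energy, ωB97M-V/def2-TZVP//B3LYP-D3(BJ)/def2-SVP, the gas phase, with a barrier measured from the separated molecules. For the pair, going from the cyclopropyl member to the phenyl member lowers the barrier in electronic energy above the separated molecules at ωB97M-V/def2-TZVP//B3LYP-D3(BJ)/def2-SVP in the gas phase by 2.3 kcal/mol, from 9.5 kcal/mol to 7.2 kcal/mol. A second comparison of barriers comes from the method used for the geometries: the barrier in electronic energy above the separated molecules at B3LYP-D3(BJ)/def2-SVP in the gas phase for the phenyl member, 0.6 kcal/mol, is lower than that for the cyclopropyl member, 3.6 kcal/mol.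

The transition states come next, each of them exo. The bond orders are of Wiberg's kind, in the IAO basis and the charges are IAO charges, at B3LYP-D3(BJ)/def2-SVP. C2-C3 ends on the carbon that bears the varied group, and C4-S7 ends on the sulfur beside it. Which of these two new bonds has come further? C4-S7 is further along than C2-C3 at the transition state of the cyclopropyl member, and C4-S7 is further along than C2-C3 at the transition state of the phenyl member. How evenly do the two bonds change? The synchronicity at the transition state of the phenyl member, 0.51, is smaller than that at the transition state of the cyclopropyl member, 0.70. As for the position on the path, the transition state is early in both members, and the two members are about the same in the mean share of their change in bond order that the two forming bonds have made, the charge on C2 and the charge on C4, all at the transition state. The step ends in the six-membered rings `O=CC1=CC[C@H](C2CC2)SC1` and `O=CC1=CC[C@H](c2ccccc2)SC1`, and the reaction energy in electronic energy between the separate, relaxed molecules of the two sides at ωB97M-V/def2-TZVP//B3LYP-D3(BJ)/def2-SVP in the gas phase for the cyclopropyl member, -45.1 kcal/mol, and that for the phenyl member, -44.3 kcal/mol, are about the same.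

What charge sits on the two reacting atoms of the partner? On C3, the atom that bears the group, the charge on C3 at the transition state of the cyclopropyl member, -0.23 e, is more positive than that at the transition state of the phenyl member, -0.26 e. Its neighbour S7 gives the second comparison: the charge on S7 at the transition state of the cyclopropyl member, 0.04 e, is more negative than that at the transition state of the phenyl member, 0.12 e. Does the barrier go along with the charge on S7 here? In this pair the lower barrier in electronic energy above the separated molecules at ωB97M-V/def2-TZVP//B3LYP-D3(BJ)/def2-SVP in the gas phase goes with the more positive charge on S7 at the transition state.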